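`CC(C)(C)[N+:4](=[CH2:2])[O-:3].CS[C:7]#[CH:6]>>CS[C:7]1=[CH:6][CH2:2][N:4](C(C)(C)C)[O:3]1`

`CC(C)(C)[N+:4](=[CH2:2])[O-:3].C[C:7]#[CH:6]>>CC(C)(C)[N:4]1[CH2:2][CH:6]=[C:7](C)[O:3]1`

The two reactions shown share their class: either one, taken from left to right as drawn, is a 1,3-dipolar cycloaddition of a nitrone to an alkyne.

One group is swapped between the two drawings: the methylthio member has a methylthio group on C7 of the alkyne, and the methyl member has a methyl group on that carbon. The left-hand side of each reaction holds two molecules. One is the nitrone, the same in both members: a tert-butyl group on N4, a methylene end at C2 double-bonded to N4, and O3 on N4, with a formal plus charge on N4 and a formal minus charge on O3. The other is the terminal alkyne, with hydrogen on C6 and the swapped group on C7. The right-hand side of each reaction holds one molecule, with a five-membered ring made of O3, N4, C2, C6 and C7. The bond changes are the same in both members. Two bonds form, C2-C6 and O3-C7. The double bond C2-N4 drops to a single bond, the triple bond C6-C7 drops to a double bond, and the formal charges on N4 and O3 are gone. The swapped group is on C7 on both sides, so it sits directly on an atom whose bonds change: C7 is an alkyne carbon on the left and the ring carbon bonded to O3 on the right.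

The reaction energies compared are electronic ones, for the gas phase; right-hand side less left-hand side, taken between the separate, relaxed molecules of the two sides: that is either member's reaction energy; two reaction energies within 1.0 kcal/mol of each other are too close to call; otherwise the more negative one is named as the lower; the four numbers rest on the structures optimised at B3LYP-D3(BJ)/def2-SVP.

The methylthio member has a reaction energy of -42.5 kcal/mol at B3LYP/def2-SVP, the methyl member one of -43.9 kcal/mol: a difference of 1.4 kcal/mol, and the methyl member lies lower.

For the reaction energy at B3LYP-D3(BJ)/def2-SVP the calculation returns -49.8 kcal/mol for the methylthio member and -49.6 kcal/mol for the methyl member; neither is named as the lower, since 0.2 kcal/mol is too close to call.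

Subtracting the methylthio member's reaction energy from the methyl member's gives the energy of a formal exchange: the methyl member's reaction forwards, the methylthio member's backwards.

The methylthio member's reaction energy shifts by -7.3 kcal/mol between B3LYP/def2-SVP and B3LYP-D3(BJ)/def2-SVP; the methyl member's shifts by -5.7 kcal/mol: the difference goes from -1.4 kcal/mol to +0.2 kcal/mol, a change of 1.6 kcal/mol.

For this class the count runs over 301 pairs, which draw on 307 reactions: signs aside, the median is 6.6 kcal/mol for a reaction energy's shift and 0.6 kcal/mol for a difference's change, and 1.3 kcal/mol bounds the change in eight pairs out of ten; 211 pairs can be ranked at B3LYP/def2-SVP, and at B3LYP-D3(BJ)/def2-SVP the ranking is unchanged in 178, reversed in none and lost, as too close, in 33; this pair is part of that count.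

Given a further pair from this class, take the difference at B3LYP-D3(BJ)/def2-SVP to be its value at B3LYP/def2-SVP: within 1.3 kcal/mol of that value eight times out of ten; the ranking is kept in 178 of 211 ranked pairs; single reaction energies are shifted at least twice as much, 6.6 kcal/mol against 0.6 kcal/mol in the median; the counts compare one setting with the other and give no verdict on either level.

Carried over unchanged, this pair's difference would be off by 1.6 kcal/mol, outside the 1.3 kcal/mol allowed; at B3LYP/def2-SVP the lower reaction energy belongs to the methyl member; at B3LYP-D3(BJ)/def2-SVP the call is too close.

How often such an estimate holds was counted on some computed cases of the class; for further cases it may hold less often.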